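In `C=[C:9]1[O:1][C:8](=O)[C@@:4]1(C)C(=O)C(F)(F)F>>C=[C:9]=[O:1].C[C:4](C(=O)C(F)(F)F)=[C:8]=O` the bonds that have to break are C4-C9 and C8-O1, both in the ring of the reactant. The step drawn here, read from left to right, is a [2+2] cycloreversion of a 4-alkylidene beta-lactone to two ketenes.

The reactant `C=[C:9]1[O:1][C:8](=O)[C@@:4]1(C)C(=O)C(F)(F)F` holds a four-membered ring of the atoms C4, C8, O1 and C9, in that order, closed by the bond from C9 back to C4. C8 is the carbonyl carbon of the lactone: it bears an exocyclic oxygen by a double bond and has single bonds to the ring oxygen O1 and to C4. C9 bears an exocyclic methylene group by a double bond and has single bonds to O1 and to C4. C4 is a quaternary stereocentre: it holds C8 and C9 in the ring and, outside the ring, a methyl group and a trifluoroacetyl group. C4-C9 and C8-O1 share no atom, so the ring comes apart into two fragments of two ring atoms each, C4 with C8 and O1 with C9. No pair of atoms that is unbonded in the reactant is bonded in the products. The two remaining ring bonds change in order: C4-C8 rises to a double bond, and O1-C9 rises to a double bond. The fragment with O1 and C9 is the ketene `C=[C:9]=[O:1]`, in which C9 bears the methylene group and a double bond to O1. The fragment with C4 and C8 is the ketene `C[C:4](=[C:8]=O)C(=O)C(F)(F)F`, in which C4 is no stereocentre: it bears the methyl group, the trifluoroacetyl group and a double bond to C8.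

In this class one molecule passes through the saddle point; level, geometries and harmonic frequencies: B3LYP-D3(BJ)/def2-SVP; an ideal gas, 298.15 K, 1 atm; barriers count from the reactant at its lowest located minimum. From electronic to Gibbs free energy a barrier adds three changes: zero-point energy, thermal enthalpy, and entropy times minus the temperature. 46.1 kcal/mol in electronic energy, 42.5 kcal/mol in free energy: a correction of -3.6 kcal/mol. One molecule keeps its translation and nearly all its rotation: the entropy term alone comes to -0.9 kcal/mol. In the 55 reactions counted for this class the median correction is -3.2 kcal/mol, four in five from -3.7 kcal/mol to -2.8 kcal/mol; here it lies inside that range. What to try on a further reaction of the class: take off 3.2 kcal/mol, allow a margin of 0.5 kcal/mol; at least four cases in five stayed inside that. 46.1 kcal/mol less 3.2 kcal/mol leaves 42.9 kcal/mol; computed: 42.5 kcal/mol; the gap, 0.4 kcal/mol, lies inside the margin.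

How often such an estimate holds was counted on some computed cases of the class; for further cases it may hold less often.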